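The reactant `N[C@H:1]1[CH2:7][C:6](=O)[O:3]1` is a ring of four atoms: C1, O3, C6 and C7. C1 carries an amino group and one hydrogen, and it is bonded to the ring oxygen O3 on one side and to the methylene carbon C7 on the other. C6 is a carbonyl carbon, with its own oxygen outside the ring, and it links O3 to C7. With labels on the reacting atoms the ring reads `N[C@@H:1]1[O:3][C:6](=O)[CH2:7]1`. The products are `N[CH:1]=[O:3]`, which keeps C1, O3 and the amino group, and `O=[C:6]=[CH2:7]`, which keeps C6, C7 and the carbonyl oxygen. To go from the one ring to the two fragments, C1-C7 breaks and C6-O3 breaks. These two bonds lie opposite each other in the ring. The two remaining ring bonds end up inside the fragments: C1-O3 rises to a double bond, and C7-C6 rises to a double bond. All four reacting atoms are the ring atoms themselves, so the transition state has a ring of four atoms as its reacting core.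

Several things are open. Does the ring come apart in a single passage over one summit? Where along the path does that summit lie? How high is it? And how far has each of the two breaking bonds come at the summit?

Some conventions come before the numbers: the bond orders are of Wiberg's kind, in the IAO basis, and unless something else is named, an energy here is an electronic energy at B3LYP-D3(BJ)/def2-SVP in the gas phase, and a barrier is counted from the minimum at the reactant end of the path. On the shape of the path, the calculation gives that the path runs in one stage.

The path is now followed from the reactant end, with attention on the two breaking bonds and on the energy. In the calculation, 25% into the stretch of the path in which the bonds change, the electronic energy at B3LYP-D3(BJ)/def2-SVP in the gas phase stands at 28.4 kcal/mol above the minimum at the reactant end of the path; C1-C7 is 1.92 Å long (bond order 0.73), C6-O3 is 1.42 Å long (0.91).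

The next thing to locate is the summit. According to the calculation, the transition state lies at 50% of the stretch of the path in which the bonds change, and judged by how far the bond changes have come, the transition state is central. The climb to this point comes out as a barrier of 38.5 kcal/mol in electronic energy above the minimum at the reactant end of the path at B3LYP-D3(BJ)/def2-SVP in the gas phase. On the same geometries, a second method gives a barrier of 43.3 kcal/mol in electronic energy above the minimum at the reactant end of the path at ωB97M-V/def2-TZVP//B3LYP-D3(BJ)/def2-SVP in the gas phase.

How do the two breaking bonds stand relative to each other at the summit? The calculation finds that at the transition state, C6-O3 is less advanced than C1-C7. The progress of each bond can also be placed on the path itself: C1-C7 reaches half of its change at 41% of the stretch of the path in which the bonds change, and C6-O3 reaches half of its change at 59% of that stretch.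

What remains is the product end of the stretch, where the question is what is left of the two ring bonds and where the energy stands once the two fragments face each other. The calculation gives that 100% into the stretch of the path in which the bonds change, the electronic energy at B3LYP-D3(BJ)/def2-SVP in the gas phase stands at 21.0 kcal/mol above the minimum at the reactant end of the path; C1-C7 is 2.76 Å long (bond order 0.02), C6-O3 is 2.17 Å long (0.11).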